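`CC(C)/[CH:5]=[S+:6]/[O-:1].FC(F)(F)[C:9]#[CH:4]>>CC(C)[C@H:5]1[S:6][O:1][C:9](C(F)(F)F)=[CH:4]1`

`Fc1c(F)c(F)c(/[CH:5]=[S+:6]/[O-:1])c(F)c1F.FC(F)(F)[C:9]#[CH:4]>>Fc1c(F)c(F)c([C@H:5]2[S:6][O:1][C:9](C(F)(F)F)=[CH:4]2)c(F)c1F`

The pair shown is made of two reactions of a single class: from left to right as drawn, a 1,3-dipolar cycloaddition of a sulfine (a thiocarbonyl oxide) to an alkyne each time.

The isopropyl member and the pentafluorophenyl member have the same alkyne on the left-hand side: its triple bond C4-C9 joins the terminal carbon C4, which bears a hydrogen, to C9, which bears the trifluoromethyl group. Both also contain the same sulfine unit, in which C5 is double-bonded to S6 and S6 is bonded to O1, with a formal positive charge on S6 and a formal negative charge on O1. The left-hand side of each reaction consists of two separate molecules. The right-hand side is one molecule with a ring of five atoms, running C5, S6, O1, C9, C4 and back to C5. Two bonds form in each reaction: C5-C4 and O1-C9. None of the drawn connections breaks. C5-S6 drops to a single bond, C4-C9 drops to a double bond, and the formal charges on S6 and O1 are gone. The one group that is changed stands on C5. In the isopropyl member it is an isopropyl group, joined through its central carbon; in the pentafluorophenyl member it is a benzene ring with fluorine on all five free ring positions. On both sides the group is attached directly to C5, an atom whose bonds change: the carbon of C5-S6 on the left-hand side, and on the right-hand side the ring carbon bonded to S6 and C4.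

Neither the level nor the medium changes: each number is a reaction energy at B3LYP-D3(BJ)/def2-SVP in the gas phase; right-hand side less left-hand side, taken between the separate, relaxed molecules of the two sides: that is either member's reaction energy; the same structures, optimised at B3LYP-D3(BJ)/def2-SVP, are used for both kinds of energy, and the harmonic frequencies come from that level; a difference of 1.0 kcal/mol or less is too close to call; above that, the lower reaction energy is the more negative or less positive one; free energy is meant at 298.15 K, with each molecule as an ideal gas at 1 atm; a product that is one molecule has less free motion than the two reactants had, and only the free energy counts that loss of entropy.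

In electronic energy the isopropyl member shows a reaction energy of -70.5 kcal/mol, the pentafluorophenyl member one of -65.3 kcal/mol: the isopropyl member is lower in reaction energy by 5.2 kcal/mol.

In free energy the reaction energy of the isopropyl member is -53.4 kcal/mol and that of the pentafluorophenyl member -48.3 kcal/mol, so that the isopropyl member lies 5.1 kcal/mol lower.

The difference, the pentafluorophenyl member's reaction energy less the isopropyl member's, is itself a reaction energy: that of a formal exchange, the pentafluorophenyl member's reaction run forwards and the isopropyl member's run backwards.

The isopropyl member's reaction energy shifts by +17.1 kcal/mol between electronic energy and free energy; the pentafluorophenyl member's shifts by +17.0 kcal/mol; the difference was +5.2 kcal/mol and becomes +5.1 kcal/mol: a change of 0.1 kcal/mol.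

From 461 reactions of this class 566 pairs were formed and counted: signs aside, the median is 17.2 kcal/mol for a reaction energy's shift and 0.6 kcal/mol for a difference's change, and 1.0 kcal/mol bounds the change in eight pairs out of ten; 435 pairs can be ranked in electronic energy, and in free energy the ranking is unchanged in 403, reversed in none and lost, as too close, in 32; that count includes this pair.

If the pair is a new one of this class, take the difference as it stands in electronic energy and use that value in free energy: eight pairs out of ten stay within 1.0 kcal/mol; of the 435 ranked pairs the ranking survives in 403; for a single reaction energy the median shift is 17.2 kcal/mol, two times the difference's 0.6 kcal/mol or more; whether the harmonic treatment is right in itself, these counts do not say.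

Carried over unchanged, this pair's difference would be off by 0.1 kcal/mol, within the 1.0 kcal/mol allowed; and the isopropyl member keeps the lower reaction energy from electronic energy to free energy.

How often such an estimate holds was counted on some computed cases of the class; for further cases it may hold less often.

A basis as small as def2-SVP describes oxidised sulfur poorly. On the same geometries the more reliable ωB97M-V/def2-TZVP gives electronic reaction energies of -57.6 kcal/mol for the isopropyl member and -55.7 kcal/mol for the pentafluorophenyl member.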